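The question is how high the barrier of the step `C[CH:7]=[CH2:1].O[NH:8][CH2:3][CH3:5]>>[CH2:5]=[CH2:3].C[CH:7]([CH3:1])[NH:8]O` lies and what its transition state looks like. A forecaster could see the structures of the two molecules, the bonds that change, the level and the medium, and could see no number of the calculation. Partner A is `[CH3:5][CH2:3][NH:8]O`, which bears H5, C3, C5 and N8, and partner B is `[CH2:1]=[CH:7]C`, which bears C1 and C7. Two bonds form, H5-C1 and N8-C7, and two break, C5-H5 and C3-N8. C3-C5 rises to a double bond and C7-C1 drops to a single bond. Read from the drawing, H5 moves from C5 to C1 and N8 moves from C3 to C7, and ethylene leaves. The reacting atoms C1, C7, N8, C3, C5 and H5 form a ring of six atoms at the transition state.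

The forecaster pictured the hydrogen transfer and the nitrogen shift as one cyclic movement. It argued that a carbon-nitrogen bond and a carbon-hydrogen bond would both have to be largely broken at the saddle point. The forecaster reasoned that the new bonds would be only partly formed to compensate. It judged this reorganisation of saturated fragments to be costly. It thought that neither the methyl group on C7 nor the hydroxyl group on N8 would change that picture. The forecaster expected C5-H5 and C3-N8 both to be clearly stretched at the saddle point. It reasoned that bond making and bond breaking would be balanced in the cyclic arrangement, so the transition state should sit centrally between the two ends. It guessed a value for the barrier and for each of the two lengths.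

The first matter to settle is the barrier. Unless something else is named, an energy here is an electronic energy at ωB97M-V/def2-TZVP on geometries from B3LYP-D3(BJ)/def2-SVP in the gas phase, and a barrier is counted from the complex of the two partners. Keeping the structures of the saddle point and of the minima on both sides as B3LYP-D3(BJ)/def2-SVP gave them, the barrier in electronic energy above the complex of the two partners in the gas phase is 68.2 kcal/mol at B3LYP-D3(BJ)/def2-SVP, 71.6 kcal/mol at M06-2X/def2-TZVP and 72.1 kcal/mol at ωB97M-V/def2-TZVP. The blind forecast of 48.0 kcal/mol for the barrier in electronic energy above the complex of the two partners at ωB97M-V/def2-TZVP//B3LYP-D3(BJ)/def2-SVP in the gas phase lies 24.1 kcal/mol under the calculated value. For the whole step the calculation has a 1.0 kcal/mol reaction energy in electronic energy between the minima at the two ends of the path at ωB97M-V/def2-TZVP//B3LYP-D3(BJ)/def2-SVP in the gas phase.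

The next matter is what each partner pays to reach its shape. The electronic distortion energy of partner A at B3LYP-D3(BJ)/def2-SVP in the gas phase, 32.0 kcal/mol, is smaller than that of partner B, 66.1 kcal/mol. Against those two costs stands an electronic interaction energy of -34.6 kcal/mol between the two distorted partners at the transition state at B3LYP-D3(BJ)/def2-SVP in the gas phase. The frontier orbitals of the two partners come next. The gap from the HOMO of partner B to the LUMO of partner A at B3LYP-D3(BJ)/def2-SVP, 8.6 eV, is larger than the gap from the HOMO of partner A to the LUMO of partner B at B3LYP-D3(BJ)/def2-SVP, 6.8 eV.

Now the hydrogen that leaves C5. The calculation has a C5-H5 distance of 1.10 Å at the reactant end of the path and a C5-H5 distance of 1.36 Å at the transition state. The forecast of 1.40 Å for C5-H5 is 0.04 Å longer than the calculated value and counts as a hit.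

The bond between C3 and N8 is the other one to break. Here the optimised structures carry a C3-N8 distance of 1.46 Å at the reactant end of the path and a C3-N8 distance of 1.61 Å at the transition state. The forecast of 2.05 Å for C3-N8 is 0.44 Å longer than the calculated value.

The two new bonds stand at an H5-C1 distance of 1.53 Å and an N8-C7 distance of 1.53 Å.

How far each bond has come needs a measure. Charges are IAO charges and bond orders are Wiberg bond orders in the IAO basis, at B3LYP-D3(BJ)/def2-SVP. The two carbon-carbon bonds come first. The calculation places a C3-C5 bond order of 1.13 at the transition state beside a C7-C1 bond order of 1.05. Electrons move between the molecules as well. Partner A has given up 0.29 e of charge at the transition state, and partner B has taken up 0.29 e of charge at the transition state. On C1, the carbon that takes up the hydrogen, the computed values are a charge of -0.30 e on C1 at the reactant end of the path and a charge of -0.60 e on C1 at the transition state.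

The four bonds of the ring remain. N8-C7 stands at 88% of its change in bond order, and C5-H5 stands at 46% of its change in bond order. H5-C1 stands at 43% of its change in bond order, and C3-N8 stands at 22% of its change in bond order. Bond making and bond breaking are thus less balanced than the forecaster expected, with making ahead on average. Along the path C5-H5 and H5-C1 change together, and along the path C3-N8 lags behind N8-C7. The four forming and breaking bonds have made 50% of their change in bond order on average at the transition state. The blind forecast that the transition state would be central holds: the saddle point is central.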